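`CC[N+:4](=[CH2:5])[O-:3].CC(C)(Br)[CH:8]=[O:2]`

Bonds to make: C5-O2 and O3-C8, going across `CC[N+:4](=[CH2:5])[O-:3].CC(C)(Br)[CH:8]=[O:2]>>CC[N:4]1[CH2:5][O:2][C@H:8](C(C)(C)Br)[O:3]1`. The step drawn here, read from left to right, is a 1,3-dipolar cycloaddition of a nitrone to a carbonyl group. Bonds to break: none outright, since each of the two double bonds involved stays a bond between the same atoms. C5-N4 drops to a single bond, and O2-C8 drops to a single bond. On the left, the nitrone has N4 with the formal positive charge, an ethyl group, a double bond to the methylene end C5, and a single bond to O3, which has the formal negative charge. Its partner is an aldehyde: C8 bears one hydrogen, a double bond to O2, and a carbon holding a bromine and two methyl groups. On the right stands one neutral molecule with a five-membered ring, running N4, C5, O2, C8, O3 and back to N4. Neither N4 nor O3 has a formal charge there. C5 is a methylene between N4 and O2. C8 sits between the ring oxygens O2 and O3, with its hydrogen and the bromine-bearing carbon as its other two substituents, and it is drawn as a stereocentre with one defined configuration. The comparison is of electronic energies in the gas phase; each reaction energy is taken between the separate, relaxed molecules of the two sides; both levels are run on one set of geometries, from B3LYP-D3(BJ)/def2-SVP. This step's reaction energy is -12.8 kcal/mol at B3LYP/def2-SVP and -19.0 kcal/mol at B3LYP-D3(BJ)/def2-SVP; the shift is -6.2 kcal/mol. For this class (36 counted steps), the median shift is -6.6 kcal/mol and eight of ten fall between -7.4 kcal/mol and -5.2 kcal/mol; this step is among those counted and lies inside that span. With a further step of this class in hand, take 6.6 kcal/mol off its reaction energy at B3LYP/def2-SVP to estimate the one at B3LYP-D3(BJ)/def2-SVP, give or take 1.4 kcal/mol, that span's farthest reach from its median; the margin tells how well the one level can stand in for the other in this class, not how accurate either is. Applied to this step, the rule turns -12.8 kcal/mol into -19.4 kcal/mol (less 6.6 kcal/mol), against -19.0 kcal/mol at B3LYP-D3(BJ)/def2-SVP; the two values lie 0.4 kcal/mol apart, inside the margin.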